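The drawing comes first: `O=c1[nH]c(ccn1[C@@H]1O[C@@H]([C@H]([C@H]1O)[C:8]#[CH:1])CO)=O.c1c(ccc(F)c1)C[N:5]=[N+:3]=[N-:2]>>O1[C@H]([C@@H]([C@H]([c:8]2[cH:1][n:5]([n:3][n:2]2)Cc2ccc(F)cc2)[C@H]1CO)O)n1c(=O)[nH]c(=O)cc1`. On the left stands the substrate, a five-membered ring with one oxygen in it. That ring carries a hydroxymethyl group, a hydroxyl group, a six-membered ring bonded through nitrogen, and a terminal alkyne. In the alkyne, C8 sits on the ring and is triple-bonded to C1, and C1 bears the one hydrogen. Its partner, the fluorobenzyl azide, has a chain of three nitrogens: N5 sits on the benzylic methylene, N3 is in the middle and N2 is at the end. The fluorine sits para on the benzene ring, opposite the methylene. On the right the two molecules are one. C1 is bonded to N5 and C8 is bonded to N2, so the bonds C1-N5 and C8-N2 form, and a new ring closes through C1, C8, N2, N3 and N5.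

The drawing shows a cycloaddition of an azide to a terminal alkyne that gives the 1,4-triazole.

The forecaster saw the drawings, the bonds that change, the method and what was asked, and no number. The forecaster reasoned that neither partner was activated; it thought the alkyne carried only an alkyl carbon of the ring. It expected the methylene to insulate the azide from the fluorine, which should then have almost no effect. The main cost should be bending the linear azide and the linear alkyne. The forecaster argued that contacts between the fluorobenzyl group and the rest of the substrate would be partly lost at the saddle point, and that this loss would add to the barrier. The forecaster reasoned that the terminal carbon C1 could approach closely and that N5 was the more electron-rich end of the azide. It expected C1-N5 to be the shorter of the new bonds. The forecaster thought that the ring on C8 would get in the way and that N2 was the less nucleophilic end. C8-N2 should therefore come out longer.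

The neural network potential OrbMol v2 produced the energies and coordinates. The potential was trained to match ωB97M-V with def2-TZVPD. Geometries and energies both include a correction from a small network trained on related steps at the potential's target DFT level. Energies are gas-phase electronic energy, counted from the complex of both partners.

How high is the climb? The step faces a barrier that comes to 25.5 kcal/mol. The blind guess of 23.0 kcal/mol for the barrier turned out 2.5 kcal/mol too low. For the step as a whole the computation yields an energy change of -71.2 kcal/mol from start to end of the path. The start is one located arrangement of the partners, in one conformer, which need not be the lowest.

Now the bonds themselves. GFN2-xTB supplied the Wiberg bond orders and the charges. For the new bonds the optimised structure shows C1-N5 with a bond order of 0.26 at the saddle point and C8-N2 with a bond order of 0.26. Inside the alkyne and the azide it shows C1-C8 with a bond order of 2.58, N5-N3 with a bond order of 1.50 and N3-N2 with a bond order of 2.04. The product has C1-N5 at 1.35 Å at the product end and C8-N2 at 1.36 Å at the path's end.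

The last question is the distance across each new bond. The calculation places C1-N5 at 2.12 Å at the transition state, and the forecast of 2.12 Å for C1-N5 was right to the printed digit. The other new bond comes in with C8-N2 at 2.16 Å in the transition structure, and the guess of 2.24 Å for C8-N2 lay 0.08 Å too long. A hydrogen bond that is not drawn joins a hydroxyl hydrogen to N2 at all three points.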